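In the step `C[C:8](=[O:4])[CH:7]=[C:5]=[O:9].CC(C)(C)C[CH:1]=[O:10]>>CC(C)(C)C[C@H:1]1[O:4][C:8](C)=[CH:7][C:5](=[O:9])[O:10]1`, which bonds change, and where does this step stand in its class?

The step drawn here, read from left to right, is a [4+2] cycloaddition of an alpha-oxoketene with a carbonyl compound to a 1,3-dioxin-4-one.

Two bonds have to be made, O4-C1 and C5-O10, and no bond is lost outright. O4-C8, C7-C5 and C1-O10 each drop to a single bond, and C8-C7 rises to a double bond.

On the left stands the alpha-oxoketene. Its C8 is a ketone carbon, bearing a methyl group and double-bonded to O4, and it is joined to C7. C7 carries one hydrogen and is double-bonded to C5, the central carbon of the ketene unit, which is double-bonded to O9. Beside it stands the aldehyde: C1 carries one hydrogen, is double-bonded to O10, and bears a methylene group attached to a tert-butyl group.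

The product is one six-membered ring of four carbons and two oxygens. In it, C1 is a stereocentre, bonded to O4, O10, its hydrogen and the methylene group. C8 bears the methyl group and O4, and C7 carries its hydrogen. C5 stands between C7 and O10 and carries O9 as a carbonyl oxygen.

Reaction energies are differences between the separate, relaxed molecules of the two sides; the two levels differ in how the energy is computed, not in the structures: the geometries are those of B3LYP-D3(BJ)/def2-SVP; all energies are electronic energies in the gas phase. For this step the calculation gives a reaction energy of -35.0 kcal/mol at B3LYP-D3(BJ)/def2-SVP and of -27.2 kcal/mol at B3LYP-D3(BJ)/def2-TZVP, a shift of +7.8 kcal/mol. In this class, with 473 steps counted, the median shift is +7.6 kcal/mol, with eight of ten between +6.4 kcal/mol and +9.2 kcal/mol; this step, one of those counted, lies inside that span. Given a further step of the class, the class's rule gives that step's reaction energy at B3LYP-D3(BJ)/def2-TZVP as the one at B3LYP-D3(BJ)/def2-SVP plus 7.6 kcal/mol, with a margin of 1.6 kcal/mol, that span's farthest reach from its median; it is the shift's spread that the margin measures: how near either level comes to the true value is another matter. For this step the rule yields -35.0 kcal/mol plus 7.6 kcal/mol, that is -27.4 kcal/mol, against -27.2 kcal/mol at B3LYP-D3(BJ)/def2-TZVP, a gap of 0.2 kcal/mol, inside the margin. For steps of this kind the more reliable ωB97M-V/def2-TZVP puts the reaction energy about 6 kcal/mol lower than B3LYP-D3(BJ)/def2-TZVP does, which would make it about -33 kcal/mol for this step.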